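Take the reaction as drawn, `N#CC[N:8]=[N+:1]=[N-:5].COC(=O)[CH:4]=[C:2](C)C>>COC(=O)[C@@H:4]1[N:8](CC#N)[N:1]=[N:5][C:2]1(C)C`, and read the groups on the reacting atoms. On the left stands an azide, a chain of three nitrogens: N8, N1, N5. N8 carries a methylene group, and that methylene carries a cyano group. N1 bears the formal positive charge, N5 bears the formal negative charge, and N5 has no substituent at all. Now the alkene partner. What stands on its two carbons? C4 bears one hydrogen and the ester group, a methyl ester joined through its carbonyl carbon. C2 bears two methyl groups and no hydrogen. So the two ends of the carbon-carbon double bond differ, and you have to ask which nitrogen goes to which carbon.

Which end goes where? The product tells you as drawn: N8 is bonded to C4, and N5 is bonded to C2. Walk round the product and you pass C4, N8, N1, N5 and C2, then come back to C4: a five-membered ring with no formal charge anywhere. N8 keeps its methylene and cyano group and now has three single bonds. C4 keeps its hydrogen and the ester group. C2 keeps both methyl groups, and its four neighbours are the two methyl carbons, C4 and N5.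

What has to happen on the way? N8-C4 forms and N5-C2 forms in the same step, C4-C2 drops to a single bond, and N8-N1 drops to a single bond. At the saddle point the reacting atoms form a ring of five atoms. How high is the barrier to that saddle point?

Each number in a solvent rests on single points at the gas-phase geometries, in electronic energy at B3LYP-D3(BJ)/def2-SVP, and is set against the gas phase; the barrier is counted from the complex of the two partners; up to 0.5 kcal/mol counts as about the same. For this step the calculation finds a barrier of 21.6 kcal/mol in the gas phase. For acetonitrile, the conductor-like model lowers the barrier by 0.4 kcal/mol; SMD lowers it by 0.9 kcal/mol: the first counts as about the same as in the gas phase. For toluene, the conductor-like model lowers the barrier by 0.2 kcal/mol; SMD lowers it by 0.8 kcal/mol: the first counts as about the same as in the gas phase. Acetonitrile and toluene leave the barrier about where the other does, 0.2 kcal/mol apart, both in the conductor-like model. Charges are IAO charges. The labelled atoms are N8, N1 and N5 of the azide and C4 and C2 of the alkene: N8-C4 and N5-C2 are the new bonds, N8-N1 and C4-C2 each drop to a single bond, and N1-N5 is drawn as a double bond on both sides. At the transition state the labelled atoms bear 0.38 e less charge, signs aside, than at the reactant end of the path. In every 100 steps computed alike whose labelled atoms bear over 0.10 e less charge, signs aside, at the transition state, acetonitrile in the conductor-like model lowers the barrier in 31, raises it in 34 and leaves it about the same in 35: this step belongs to the 35 with about the same barrier; in SMD acetonitrile lowers this step's barrier.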